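`COC[C@@H:2](C)[CH2:1][O:4][CH:9]=[O:5]>>COC[C:2](C)=[CH2:1].[O:4]=[CH:9][OH:5]`

`CC(=O)[C@H:2](C)[CH2:1][O:4][CH:9]=[O:5]>>CC(=O)[C:2](C)=[CH2:1].[O:4]=[CH:9][OH:5]`

Taken from left to right as drawn, the one reaction is an ester pyrolysis (syn elimination of an acid from a carboxylic or carbonic ester) and so is the other.

One group is changed between the two structures: the methoxymethyl member has a methoxymethyl group where the acetyl member has an acetyl group. On the left-hand side of each reaction stands a single molecule, a formate ester, with C1 joined to the ester oxygen O4 and C2 carrying H2. On the right-hand side stand two molecules: an alkene and formic acid. In both members the C1-O4 bond and the H2-C2 bond are gone, and the H2-O5 bond is new. C2-C1 rises to a double bond, O4-C9 rises to a double bond, and C9-O5 drops to a single bond. The changed group sits directly on C2, one of the atoms whose bonds change: on the left-hand side C2 is the carbon carrying H2, and on the right-hand side it is an alkene carbon. The group is attached through its methylene carbon in the methoxymethyl member and through its carbonyl carbon in the acetyl member.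

Only the kind of energy changes; level and medium stay B3LYP-D3(BJ)/def2-SVP and the gas phase; either member's reaction energy is a difference between the separate, relaxed molecules of the two sides: right-hand side less left-hand side; the same structures, optimised at B3LYP-D3(BJ)/def2-SVP, are used for both kinds of energy, and the harmonic frequencies come from that level; lower means further towards the negative; at 1.0 kcal/mol or less apart, two reaction energies are too close to call; the conditions behind a free energy are an ideal gas at 1 atm for each molecule, and 298.15 K; two product molecules have more free motion than the one reactant had, and only the free energy counts that gain of entropy.

Taken in electronic energy, the reaction energy is 19.9 kcal/mol in the methoxymethyl member's case and 15.8 kcal/mol in the acetyl member's: a difference of 4.1 kcal/mol, and the acetyl member lies lower.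

For the reaction energy in free energy the calculation returns 3.7 kcal/mol for the methoxymethyl member and 1.5 kcal/mol for the acetyl member, so that the acetyl member lies 2.2 kcal/mol lower.

Run the acetyl member's reaction forwards and the methoxymethyl member's backwards, on paper: the energy of that exchange is the acetyl member's reaction energy less the methoxymethyl member's.

On going from electronic energy to free energy the reaction energy of the methoxymethyl member shifts by -16.2 kcal/mol, the one of the acetyl member by -14.3 kcal/mol; with its sign, the difference is -4.1 kcal/mol before and -2.2 kcal/mol after the change, 1.9 kcal/mol apart.

Within the class (156 counted pairs from 168 reactions), a reaction energy shifts by 14.8 kcal/mol in the median, a difference by 0.5 kcal/mol (sizes only); eight in ten differences change by 1.0 kcal/mol at most; a lower member is named in electronic energy in 87 pairs; in free energy that member stays lower in 72, gives way in none, and the call is too close in 15; this pair was itself counted.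

Given a further pair from this class, the difference in free energy can be put equal to the one in electronic energy, a rule that is off by 1.0 kcal/mol or less eight times out of ten; the ranking is kept in 72 of 87 ranked pairs; for a single reaction energy the median shift is 14.8 kcal/mol, two times the difference's 0.5 kcal/mol or more; the accuracy of the harmonic treatment is not what these counts test.

In this pair the difference changes by 1.9 kcal/mol, outside the rule's 1.0 kcal/mol; the ranking is the same both times: the acetyl member lies lower in electronic energy and in free energy.

How often such an estimate holds was counted on some computed cases of the class; for further cases it may hold less often.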